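At the saddle point of `CC[N:4]=[N+:1]=[N-:5].c1cncc(C[C:6]#[CH:9])c1>>CC[n:4]1[n:1][n:5][c:6](Cc2cccnc2)[cH:9]1`, the reacting atoms N4, N1, N5, C6 and C9 form a ring of five atoms. The step drawn here, read from left to right, is a 1,3-dipolar cycloaddition of an azide to an alkyne. In the drawn structures, N4 carries the ethyl group, N1 stands in the middle of the azide chain and N5 is its terminal nitrogen. C9 is the alkyne carbon with the hydrogen, and C6 carries the methylene link to the pyridine ring. Two bonds form: N4-C9 and N5-C6. In the product the five labelled atoms belong to one ring, with the ethyl group on N4 and the pyridylmethyl group on C6.

The saddle point and the minima on both sides were optimised at B3LYP-D3(BJ)/def2-SVP, and each further level named here is a single point on those structures. How high is the barrier at the level of the geometry, what reaction energy goes with it, and by how much does the barrier differ at each other level? Unless something else is named, an energy here is an electronic energy at B3LYP-D3(BJ)/def2-SVP in the gas phase and a barrier is counted from the separated molecules. For the climb to the saddle point, the calculation gives a 14.1 kcal/mol barrier in electronic energy above the separated molecules at B3LYP-D3(BJ)/def2-SVP in the gas phase. Beside it stands a -76.7 kcal/mol reaction energy in electronic energy between the separate, relaxed molecules of the two sides at B3LYP-D3(BJ)/def2-SVP in the gas phase. What does the dispersion term contribute to this barrier? At B3LYP-D3(BJ)/def2-SVP, in electronic energy, the D3(BJ) dispersion term lowers the barrier, counted from the separated molecules, by 5.3 kcal/mol.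

The next level leaves that term out and keeps the basis set. It yields a 19.4 kcal/mol barrier in electronic energy above the separated molecules at B3LYP/def2-SVP//B3LYP-D3(BJ)/def2-SVP in the gas phase. The same single point yields a -71.1 kcal/mol reaction energy in electronic energy between the separate, relaxed molecules of the two sides at B3LYP/def2-SVP//B3LYP-D3(BJ)/def2-SVP in the gas phase. The dispersion term is also absent from the following level, which has another basis set. Here the step has an 18.4 kcal/mol barrier in electronic energy above the separated molecules at B3LYP/6-31G(d)//B3LYP-D3(BJ)/def2-SVP in the gas phase. With it comes a -72.0 kcal/mol reaction energy in electronic energy between the separate, relaxed molecules of the two sides at B3LYP/6-31G(d)//B3LYP-D3(BJ)/def2-SVP in the gas phase. Against the level of the geometry, in electronic energy in the gas phase, the change from B3LYP-D3(BJ)/def2-SVP to B3LYP/6-31G(d)//B3LYP-D3(BJ)/def2-SVP raises the barrier, counted from the separated molecules, by 4.3 kcal/mol.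

The dispersion term returns in the next level, which changes the basis set once more. This single point has a 17.7 kcal/mol barrier in electronic energy above the separated molecules at B3LYP-D3(BJ)/def2-TZVP//B3LYP-D3(BJ)/def2-SVP in the gas phase. Beside it stands a -68.5 kcal/mol reaction energy in electronic energy between the separate, relaxed molecules of the two sides at B3LYP-D3(BJ)/def2-TZVP//B3LYP-D3(BJ)/def2-SVP in the gas phase. Set against the level of the geometry, in electronic energy in the gas phase, the change from B3LYP-D3(BJ)/def2-SVP to B3LYP-D3(BJ)/def2-TZVP//B3LYP-D3(BJ)/def2-SVP raises the barrier, counted from the separated molecules, by 3.6 kcal/mol.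

Two levels remain, and both bring in another functional. The first, on the basis set of the geometry, has a 13.9 kcal/mol barrier in electronic energy above the separated molecules at PBE0-D3(BJ)/def2-SVP//B3LYP-D3(BJ)/def2-SVP in the gas phase. Its single point also yields a -86.1 kcal/mol reaction energy in electronic energy between the separate, relaxed molecules of the two sides at PBE0-D3(BJ)/def2-SVP//B3LYP-D3(BJ)/def2-SVP in the gas phase. For this pair of levels, in electronic energy in the gas phase, the change from B3LYP-D3(BJ)/def2-SVP to PBE0-D3(BJ)/def2-SVP//B3LYP-D3(BJ)/def2-SVP moves the barrier, counted from the separated molecules, by 0.2 kcal/mol: the two values count as about the same. The second, on a larger basis set, has a 16.9 kcal/mol barrier in electronic energy above the separated molecules at PBE0-D3(BJ)/def2-TZVP//B3LYP-D3(BJ)/def2-SVP in the gas phase. With it comes a -79.4 kcal/mol reaction energy in electronic energy between the separate, relaxed molecules of the two sides at PBE0-D3(BJ)/def2-TZVP//B3LYP-D3(BJ)/def2-SVP in the gas phase. For the last pair, in electronic energy in the gas phase, the change from B3LYP-D3(BJ)/def2-SVP to PBE0-D3(BJ)/def2-TZVP//B3LYP-D3(BJ)/def2-SVP raises the barrier, counted from the separated molecules, by 2.8 kcal/mol.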